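The forecaster's first thought, as I retell it: the two ends of the diazo unit should each bond to one carbon of the ring double bond. It expected both new bonds to be made in a single transition state.

Let me lay out the structures before I follow that. Partner A is `CC[CH:1]=[N+:2]=[N-:4]`, which bears C1, N2 and N4, and partner B is `C[C:7]1=[CH:3]C1`, which bears C3 and C7. The whole reaction is `CC[CH:1]=[N+:2]=[N-:4].C[C:7]1=[CH:3]C1>>CC[C@@H:1]1[N:2]=[N:4][C@@:7]2(C)C[C@@H:3]12`. I read the labels. C1 bears the ethyl group and a hydrogen. N2 is the middle nitrogen with the formal positive charge. N4 is the terminal nitrogen with the formal negative charge. In the three-membered ring, C7 bears the methyl group and C3 bears only a hydrogen. C1-C3 forms. N4-C7 forms. The product `CC[C@@H:1]1[N:2]=[N:4][C@@:7]2(C)C[C@@H:3]12` is then a bicycle, a five-membered ring joined to the three-membered ring along C3-C7. At the saddle point the reacting atoms C1, N2, N4, C7 and C3 make a ring of five atoms. Good. That much I can read from the drawing alone.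

Now the forecaster's reasoning toward its values. The forecaster reasoned that the ring double bond would give back a great deal of energy as its carbons rehybridize. It thought the diazo group a reactive dipole as well. On both counts it expected a low barrier from the weakly bound complex of the two partners. The forecaster argued that a low barrier for a strongly energy-releasing addition should go with an early transition state and long forming bonds. It expected the carbon end of the dipole to be the nucleophilic one, and it guessed that the carbon-carbon contact would be the tighter of the two. The nitrogen-carbon contact should then be the longer one, in the forecaster's view.

I commit to that as the starting position and turn to the computed geometry. I take the carbon-carbon contact and ask how long it is. The optimised saddle point has C1-C3 measuring 2.30 Å at the transition state. On this distance, the forecast of 2.25 Å for C1-C3 was 0.05 Å too short, which counts as a hit. Next the contact at the methyl-bearing carbon. The same structure shows N4-C7 measuring 2.43 Å. The forecast of 2.50 Å for N4-C7 was 0.07 Å too long, which counts as a hit. For scale I note where these bonds end up: the path closes with C1-C3 measuring 1.52 Å at the product end of the path and N4-C7 measuring 1.46 Å.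

Is this a true saddle point? The vibrational analysis returns a single imaginary frequency of 423i cm-1. Moving on.

How far have the bonds come in electronic terms? I need a convention: the bond orders are of Wiberg's kind, in the IAO basis and the charges are IAO charges, at B3LYP-D3(BJ)/def2-SVP. With it, C1-C3 stands at 27% of its change in bond order at the transition state, and N4-C7 stands at 20% of its change in bond order. Then on average the two forming bonds stand at 23% of their change in bond order. As to where the saddle point lies on the path, the blind forecast that the transition state would be early holds: this is an early transition state.

Now energy. One statement of convention: energies are given in electronic energy at ωB97M-V/def2-TZVP//B3LYP-D3(BJ)/def2-SVP in the gas phase, unless something else is named, and a barrier is counted from the complex of the two partners. I check the far end of the path and find a -63.1 kcal/mol reaction energy in electronic energy between the minima at the two ends of the path at ωB97M-V/def2-TZVP//B3LYP-D3(BJ)/def2-SVP in the gas phase. What does it cost to bend each partner? Here the electronic distortion energy of partner A at B3LYP-D3(BJ)/def2-SVP in the gas phase, 11.7 kcal/mol, is larger than that of partner B, 6.0 kcal/mol. Set against that cost is an electronic interaction energy of -11.7 kcal/mol between the two distorted partners at the transition state at B3LYP-D3(BJ)/def2-SVP in the gas phase.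

One question remains: how high is the climb from the complex? The calculation yields a barrier of 12.7 kcal/mol in electronic energy above the complex of the two partners at ωB97M-V/def2-TZVP//B3LYP-D3(BJ)/def2-SVP in the gas phase. For the height, the blind forecast of 10.0 kcal/mol for the barrier in electronic energy above the complex of the two partners at ωB97M-V/def2-TZVP//B3LYP-D3(BJ)/def2-SVP in the gas phase was 2.7 kcal/mol too low.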